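`C1CCC([C:4]([CH:1]=[C:2]=[O:3])=[O:9])C1.C[CH:5]=[O:7]>>C[C@H:5]1[O:9][C:4](C2CCCC2)=[CH:1][C:2](=[O:3])[O:7]1`

`C1CCC([C:4]([CH:1]=[C:2]=[O:3])=[O:9])C1.FC(F)(F)[CH:5]=[O:7]>>FC(F)(F)[C@H:5]1[O:9][C:4](C2CCCC2)=[CH:1][C:2](=[O:3])[O:7]1`

One class holds both reactions shown: taken from left to right as drawn, either one is a [4+2] cycloaddition of an alpha-oxoketene with a carbonyl compound to a 1,3-dioxin-4-one.

One group is changed between the two reactions: the methyl member has a methyl group on C5, and the trifluoromethyl member has a trifluoromethyl group on C5. On the left-hand side of each stand two separate molecules. One is the same in both members: a cyclopentyl ring on C4, C4 double-bonded to the ketone oxygen O9 and single-bonded to C1, and C1 double-bonded to the ketene carbon C2, which ends in O3. The other is an aldehyde, with C5 double-bonded to O7 and bearing one hydrogen besides the changed group. On the right-hand side of each stands a single molecule with a six-membered ring, running O9, C4, C1, C2, O7, C5 and back to O9. In both members the right-hand side has two bonds that the left-hand side lacks: O9-C5 and C2-O7. No link between two atoms is gone outright. O9-C4 drops to a single bond, C5-O7 drops to a single bond and C1-C2 drops to a single bond, while C4-C1 rises to a double bond. The changed group stands directly on C5, on both sides of each reaction. C5 is one of the atoms whose bonds change: on the left it is the carbonyl carbon joined to O7, and on the right it is the ring carbon between O7 and O9.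

A difference of 1.0 kcal/mol or less is too close to call; above that, the lower reaction energy is the more negative or less positive one; both reaction energies are defined alike: the difference between the separate, relaxed molecules of the two sides, with the left-hand side subtracted; the reaction energies compared are electronic ones, for the gas phase; the same structures, those optimised at B3LYP-D3(BJ)/def2-SVP, are used at both levels.

The methyl member's reaction energy at M06-2X/def2-TZVP amounts to -34.6 kcal/mol, the trifluoromethyl member's to -36.9 kcal/mol; the difference comes to 2.3 kcal/mol, and the lower value belongs to the trifluoromethyl member.

The reaction energies at ωB97M-V/def2-TZVP are -32.9 kcal/mol (the methyl member) and -35.3 kcal/mol (the trifluoromethyl member); the trifluoromethyl member's reaction energy is the lower of the two, by 2.4 kcal/mol.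

The difference, the trifluoromethyl member's reaction energy less the methyl member's, is what a formal exchange would cost or give: the trifluoromethyl member's reaction forwards together with the methyl member's backwards.

Putting ωB97M-V/def2-TZVP in place of M06-2X/def2-TZVP shifts the methyl member's reaction energy by +1.7 kcal/mol and the trifluoromethyl member's by +1.6 kcal/mol; the difference reads -2.3 kcal/mol at M06-2X/def2-TZVP and -2.4 kcal/mol at ωB97M-V/def2-TZVP and so changes by 0.1 kcal/mol.

The count for this class covers 824 pairs built from 468 reactions: a reaction energy shifts by 1.9 kcal/mol in the median, a difference by 0.3 kcal/mol (sizes only); eight in ten differences change by 0.5 kcal/mol at most; ranking is possible at M06-2X/def2-TZVP for 567 pairs: at ωB97M-V/def2-TZVP the ranking comes out the same in 527, opposite in none, too close to call in 40; this pair was itself counted.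

Given a further pair from this class, estimate the difference at ωB97M-V/def2-TZVP by the one at M06-2X/def2-TZVP; eight times out of ten the two lie within 0.5 kcal/mol; in 527 of the 567 ranked pairs the lower member stays the same; single reaction energies are shifted at least twice as much, 1.9 kcal/mol against 0.3 kcal/mol in the median; whether either level is right in itself, these counts do not say.

This pair's own difference changes by 0.1 kcal/mol between the two settings, within the rule's 0.5 kcal/mol; the trifluoromethyl member stays the lower member, at M06-2X/def2-TZVP and at ωB97M-V/def2-TZVP.

How often such an estimate holds was counted on some computed cases of the class; for further cases it may hold less often.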